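When this step reaches its top, how far has each of the two moving hydrogens got, and how high is that top?

The reaction as drawn: `FC(F)(F)c1ccc[nH:8][c:1]1=[O:7].[OH2:5]>>FC(F)(F)c1ccc[n:8][c:1]1[OH:7].[OH2:5]`.

The step drawn here, read from left to right, is a tautomerisation by a 1,3-proton shift over one relay molecule.

Partner A is `[O:7]=[c:1]1[nH:8]cccc1C(F)(F)F`, which bears C1, H8, O7 and N8, and partner B is `[OH2:5]`, which bears H5 and O5.

Reading the drawing: H8 sits on N8 on the left and on O5 on the right, while H5 sits on O5 on the left and on O7 on the right. Two bonds form, H8-O5 and O7-H5, and two break, H8-N8 and O5-H5. C1-O7, double on the left, drops to a single bond on the right. The ring has six atoms. C1 stands between N8 and the ring carbon that bears the trifluoromethyl group.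

Open questions: do the two hydrogens move as separate events or in one movement? Which partner gives up electrons? What does it cost to bend each partner into shape?

The optimised structure at the saddle point has H8-O5 at 1.15 Å and O7-H5 at 1.31 Å and H8-N8 at 1.39 Å and O5-H5 at 1.15 Å at the transition state. For scale, the breaking bonds start at H8-N8 at 1.03 Å at the reactant end of the path and O5-H5 at 0.98 Å. The forming bonds end at H8-O5 at 0.99 Å at the product end of the path and O7-H5 at 1.00 Å.

How far has each bond come? The charges are IAO charges and the bond orders are of Wiberg's kind, in the IAO basis, at B3LYP-D3(BJ)/ma-def2-SVP (with p functions on hydrogen). For H8, H8-O5 stands at 61% of its change in bond order at the transition state, and H8-N8 stands at 61% of its change in bond order. For H5, O7-H5 stands at 43% of its change in bond order, and O5-H5 stands at 42% of its change in bond order. Along the path O7-H5 and O5-H5 change together. Along the path the bonds change in one stage, with a synchronicity of 0.88 at the transition state. The four forming and breaking bonds have made 52% of their change in bond order on average at the transition state, and the transition state is central.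

On the electrons: partner B has given up 0.10 e of charge at the transition state, and partner A has taken up 0.10 e of charge at the transition state. The oxygen O5 carries -0.76 e on O5 at the reactant end of the path and -0.64 e on O5 at the transition state.

Now the energies. The setting, unless another is named: free energy (low modes after Grimme, 1 M), ωB97M-V/def2-TZVP//B3LYP-D3(BJ)/ma-def2-SVP (with p functions on hydrogen), a conductor-like polarizable continuum model of water; a barrier is measured from the complex of the two partners; the geometries were optimised in that medium too. How high is the top? The calculation gives a 14.1 kcal/mol barrier at ωB97M-V/def2-TZVP//B3LYP-D3(BJ)/ma-def2-SVP (with p functions on hydrogen) in a conductor-like polarizable continuum model of water, in free energy (low modes after Grimme, 1 M), above the complex of the two partners.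

And the bending, in electronic energy? In the calculation, the electronic distortion energy of partner B at B3LYP-D3(BJ)/ma-def2-SVP (with p functions on hydrogen) in a conductor-like polarizable continuum model of water, 13.9 kcal/mol, is smaller than that of partner A, 39.3 kcal/mol. Opposite these costs stands an electronic interaction energy of -42.8 kcal/mol between the two distorted partners at the transition state at B3LYP-D3(BJ)/ma-def2-SVP (with p functions on hydrogen) in a conductor-like polarizable continuum model of water.

Where does the step end? The computed path closes with a 4.6 kcal/mol reaction energy at ωB97M-V/def2-TZVP//B3LYP-D3(BJ)/ma-def2-SVP (with p functions on hydrogen) in a conductor-like polarizable continuum model of water, in free energy (low modes after Grimme, 1 M), between the minima at the two ends of the path.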